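Which bonds have to be made and which broken, and between which labelled atoms, in `CC(C)C[SiH2:6][N:2](C)[C:1](C)=[O:8]>>CC(C)C[SiH2:6][O:8]/[C:1](C)=[N:2]/C`?

The step drawn here, read from left to right, is a 1,3-shift of a silyl group from nitrogen to oxygen.

Si6-O8 forms, as the new bond on the product side. Si6-N2 breaks, and the product side has no link between these atoms. What happens between the atoms of the carbonyl and the nitrogen? N2-C1 rises to a double bond. C1-O8 drops to a single bond.

What is the molecule on the left? It is an amide. C1 carries a methyl group, a double bond to O8 and a single bond to N2. N2 has three neighbours: C1, a methyl group and Si6.

What stands at silicon? Si6 bears two hydrogens and an isobutyl group, joined through its methylene carbon.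

What is the molecule on the right? It is a silyl imidate, an isomer of the amide. O8 links C1 and Si6. N2 has two neighbours, C1 and its methyl group. As drawn, the methyl group on N2 lies trans to O8 across the double bond.

The two levels differ in how the energy is computed, not in the structures: the geometries are those of B3LYP-D3(BJ)/def2-SVP; each reaction energy is taken between the reactant and the product, each at its lowest located minimum; all energies are electronic energies in the gas phase. The reaction energy of this step is 3.9 kcal/mol at B3LYP/def2-SVP, 6.6 kcal/mol at B3LYP-D3(BJ)/def2-SVP, a shift of +2.7 kcal/mol. Among the 201 steps counted for this class, the median shift is +1.9 kcal/mol and eight of ten fall between +1.0 kcal/mol and +3.6 kcal/mol; this step is not among those counted; it lies inside that span. On a further step of the class, add 1.9 kcal/mol to the value at B3LYP/def2-SVP, and the result estimates that step's reaction energy at B3LYP-D3(BJ)/def2-SVP, give or take 1.7 kcal/mol, as far as that span reaches from the median; it is the shift's spread that the margin measures: how near either level comes to the true value is another matter; 1.7 kcal/mol of margin on a median of 1.9 kcal/mol is more than half: what carries to a further step is the direction of the shift more than its size. Applied to this step, the rule turns 3.9 kcal/mol into 5.8 kcal/mol (plus 1.9 kcal/mol), where B3LYP-D3(BJ)/def2-SVP gives 6.6 kcal/mol, 0.8 kcal/mol away, inside the margin; if the 1.9 kcal/mol is left out, the gap comes to 2.7 kcal/mol.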